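`C/[CH:7]=[N+:3](/C)[O-:1].FC(F)(F)OC[C:6]#[CH:5]>>C[C@H:7]1[N:3](C)[O:1][CH:5]=[C:6]1COC(F)(F)F`

`C/[CH:7]=[N+:3](/C)[O-:1].c1coc(C[C:6]#[CH:5])n1>>C[C@H:7]1[N:3](C)[O:1][CH:5]=[C:6]1Cc1ncco1`

The two reactions shown share their class: either one, taken from left to right as drawn, is a 1,3-dipolar cycloaddition of a nitrone to an alkyne.

One group differs between the two structures: the trifluoromethoxy member carries a trifluoromethoxy group where the oxazol-2-yl member carries an oxazol-2-yl group. On the left-hand side of each reaction stand two separate molecules. One is the same nitrone in both members: C7 bears a methyl group and a hydrogen and is double-bonded to N3, N3 bears a methyl group and the positive charge, and O1 on N3 bears the negative charge. The other is a terminal alkyne: C5 carries a hydrogen, and C6 carries a methylene group. On the right-hand side of each reaction stands one molecule, with a five-membered ring of O1, N3, C7, C6 and C5. Two bonds are new in it, C7-C6 and O1-C5, and they close that ring. C7-N3 drops to a single bond, C6-C5 drops to a double bond, and the charges on N3 and O1 are gone. The changed group is bonded to the methylene carbon on both sides of each reaction. That carbon is bonded to C6, so the group sits one atom away from C6, an atom whose bonds change, and outside the ring on the right-hand side.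

The four numbers rest on the structures optimised at B3LYP-D3(BJ)/def2-SVP; lower means more negative or less positive, and a lower member is named only where the two differ by more than 1.0 kcal/mol; for both members the reaction energy is taken between the separate, relaxed molecules of the two sides, right-hand side less left-hand side; only the level changes; the reaction energies stay electronic and in the gas phase.

The reaction energies at B3LYP-D3(BJ)/def2-SVP are -53.1 kcal/mol (the trifluoromethoxy member) and -50.3 kcal/mol (the oxazol-2-yl member); the trifluoromethoxy member's reaction energy is the lower of the two, by 2.8 kcal/mol.

Taken at ωB97M-V/def2-TZVP, the reaction energy is -52.2 kcal/mol in the trifluoromethoxy member's case and -49.0 kcal/mol in the oxazol-2-yl member's; the difference comes to 3.2 kcal/mol, and the lower value belongs to the trifluoromethoxy member.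

The difference, the oxazol-2-yl member's reaction energy less the trifluoromethoxy member's, is itself a reaction energy: that of a formal exchange, the oxazol-2-yl member's reaction run forwards and the trifluoromethoxy member's run backwards.

The shifts from B3LYP-D3(BJ)/def2-SVP to ωB97M-V/def2-TZVP are +0.9 kcal/mol (the trifluoromethoxy member) and +1.3 kcal/mol (the oxazol-2-yl member); the difference between the two changes by 0.4 kcal/mol, from +2.8 kcal/mol to +3.2 kcal/mol.

For 293 pairs from 297 reactions of the class, a reaction energy shifts by 0.9 kcal/mol in the median, a difference by 0.7 kcal/mol (sizes only); eight in ten differences change by 1.9 kcal/mol at most; 188 pairs can be ranked at B3LYP-D3(BJ)/def2-SVP, and at ωB97M-V/def2-TZVP the ranking is unchanged in 174, reversed in none and lost, as too close, in 14; this pair is part of that count.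

Given a further pair from this class, take the difference as it stands at B3LYP-D3(BJ)/def2-SVP and use that value at ωB97M-V/def2-TZVP: eight pairs out of ten stay within 1.9 kcal/mol; of the 188 ranked pairs the ranking survives in 174; the 0.7 kcal/mol of a difference compares with 0.9 kcal/mol for a reaction energy on its own: larger, though not double; the 1.9 kcal/mol reflects how the differences scatter, not how accurate either level is.

In this pair the difference changes by 0.4 kcal/mol, within the rule's 1.9 kcal/mol; at B3LYP-D3(BJ)/def2-SVP as at ωB97M-V/def2-TZVP, the lower reaction energy belongs to the trifluoromethoxy member.

How often such an estimate holds was counted on some computed cases of the class; for further cases it may hold less often.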